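`o1[cH:9][cH:7][cH:4][cH:6]1.c1ccc([C:2](c2ccccc2)=[S:8])cc1`

Two phenyl rings sit on C2 of the thiocarbonyl compound `c1ccc([C:2](c2ccccc2)=[S:8])cc1`, and S8 is doubly bonded to that same carbon, while in furan, `o1[cH:9][cH:7][cH:4][cH:6]1`, C9 and C6 are the two ring carbons joined to the ring oxygen, each carrying one hydrogen. The step as drawn is `o1[cH:9][cH:7][cH:4][cH:6]1.c1ccc([C:2](c2ccccc2)=[S:8])cc1>>c1ccc([C:2]2(c3ccccc3)[C@@H:9]3O[C@@H:6]([CH:4]=[CH:7]3)[S:8]2)cc1`. The step drawn here, read from left to right, is a hetero-Diels-Alder reaction of a diene with a thiocarbonyl compound.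

Furan is the diene here, and its diene ends are C9 and C6, with C7 and C4 lying between them and bearing one hydrogen each. The partner offers its carbon-sulfur double bond, with the two phenyl rings on the carbon end and nothing beyond the double bond on the sulfur end. Two bonds form: C9-C2 joins one end of the diene to the carbon with the phenyl rings, and C6-S8 joins the other end to sulfur. C2-S8 drops to a single bond. C9-C7 and C4-C6, drawn double in furan, each drop to a single bond, and C7-C4 rises to a double bond.

The product `[CH:4]1=[CH:7][C@H:9]2O[C@@H:6]1[S:8][C:2]2(c1ccccc1)c1ccccc1` has a new six-membered ring holding carbon and sulfur, and the former furan oxygen now bridges across it from C9 to C6. C9 now bears hydrogen, oxygen, C7 and C2; C6 bears hydrogen, oxygen, C4 and S8; C2 is a saturated carbon with its two phenyl rings, C9 and S8.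

The geometries come from B3LYP-D3(BJ)/def2-SVP; the barriers, electronic energies in the gas phase, count from the separated molecules. The barrier of this step: 24.7 kcal/mol at B3LYP/def2-SVP; 12.4 kcal/mol at B3LYP-D3(BJ)/def2-SVP; the move, -12.3 kcal/mol. In its class 148 steps are computed alike, median move -12.4 kcal/mol; eight of ten of those steps lie between -14.7 kcal/mol and -9.6 kcal/mol: this step lies inside that span. Take the barrier at B3LYP/def2-SVP of a next step computed alike and add the median of its class; the barrier at B3LYP-D3(BJ)/def2-SVP should lie within 2.8 kcal/mol of that: the sum lay that near in eight of ten or more of the steps counted. This step's own barriers, 24.7 kcal/mol at B3LYP/def2-SVP and 12.4 kcal/mol at B3LYP-D3(BJ)/def2-SVP, differ by 12.3 kcal/mol; the sum with the median is 12.3 kcal/mol, 0.1 kcal/mol the distance left: within the allowance. This step belongs to the 148 steps counted.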